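The forecaster could see the structures, the bonds that change, the level and the medium. It could see no number of the calculation. The step as drawn is `CC/[CH:5]=[N+:1](\C)[CH2-:2].CO[C:7]#[C:8]C>>CC[C@H:5]1[N:1](C)[CH2:2][C:7](OC)=[C:8]1C`.

As drawn, from left to right, this step is a 1,3-dipolar cycloaddition of an azomethine ylide to an alkyne.

Partner A is `[CH2-:2]/[N+:1](C)=[CH:5]/CC`, which bears N1, C2 and C5, and partner B is `C[C:8]#[C:7]OC`, which bears C7 and C8. Read off the drawing, C2 is a methylene carbon, C5 carries an ethyl group, C7 carries a methoxy group and C8 carries a methyl group. Two bonds form, C5-C8 and C2-C7, and a ring of five atoms closes with N1 in it. The triple bond between C7 and C8 ends as a double bond, and the double bond between C5 and N1 ends as a single bond.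

What should the saddle point look like from the drawing alone? The forecaster reasoned that the bare methylene carbon C2 was the most nucleophilic end of partner A. It reasoned that the ethyl group on C5 and the methyl group on C8 would hold C5-C8 back. The forecaster expected C2-C7 to be clearly shorter than C5-C8 at the transition state.

How costly should the climb be, and where should its top lie? The forecaster thought the methoxy group made partner B a poor electronic match for partner A. It expected the barrier to be higher on that account than for an activated alkyne. The forecaster reasoned that a strongly exothermic ring closure with a costly approach would give a central transition state.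

Now to the calculation, and first to the number of stages on the way from the partners to the ring. The path has a single stage.

How long are the two contacts at the top of the path? The optimised structure has C5-C8 at 2.80 Å at the transition state. The forecast of 2.45 Å for C5-C8 came out 0.35 Å too short.

The other contact comes out with C2-C7 at 2.51 Å. The forecast of 2.15 Å for C2-C7 came out 0.36 Å too short.

For scale, the ring at the close of the path has C5-C8 at 1.54 Å at the product end of the path and C2-C7 at 1.52 Å.

How far have the bonds come at the saddle point? The charges are IAO charges and the bond orders are of Wiberg's kind, in the IAO basis, at B3LYP-D3(BJ)/def2-SVP. The two new contacts carry a bond order of 0.11 for C5-C8 at the transition state and a bond order of 0.15 for C2-C7. The bonds already present in the partners carry a bond order of 1.37 for C5-N1, a bond order of 2.56 for C8-C7 and a bond order of 1.34 for C2-N1. C5-C8 has covered 11% of the way to its product bond order, and C2-C7 has covered 15% of the way to its product bond order. The two forming bonds have made 13% of their change in bond order on average. The blind forecast that the transition state would be central does not hold: the saddle point is early.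

What happens to the charges on the atoms that meet? At the methylene end the path starts with C2 with a charge of -0.42 e at the reactant end of the path and reaches C2 with a charge of -0.33 e at the transition state. At the other end of partner A it starts with C5 with a charge of -0.18 e at the reactant end of the path and reaches C5 with a charge of -0.17 e at the transition state. On partner B the calculation has C7 with a charge of 0.11 e at the reactant end of the path and C7 with a charge of 0.09 e at the transition state, and its neighbour goes from C8 with a charge of -0.15 e at the reactant end of the path to C8 with a charge of -0.18 e at the transition state.

Which pair of frontier orbitals stands closer? On one side stand the HOMO of partner A at -4.0 eV at B3LYP-D3(BJ)/def2-SVP and the LUMO of partner A at 0.0 eV at B3LYP-D3(BJ)/def2-SVP. On the other side stand the HOMO of partner B at -6.2 eV at B3LYP-D3(BJ)/def2-SVP and the LUMO of partner B at 1.5 eV at B3LYP-D3(BJ)/def2-SVP. The gap from the HOMO of partner B to the LUMO of partner A at B3LYP-D3(BJ)/def2-SVP, 6.1 eV, is larger than the gap from the HOMO of partner A to the LUMO of partner B at B3LYP-D3(BJ)/def2-SVP, 5.5 eV.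

What remains is the energy of the step. The level is ωB97M-V/def2-TZVP//B3LYP-D3(BJ)/def2-SVP in the gas phase, the energies are given in electronic energy and a barrier is counted from the complex of the two partners, unless something else is named. Bending the partners into shape comes first in this account: the electronic distortion energy of partner B at B3LYP-D3(BJ)/def2-SVP in the gas phase, 5.4 kcal/mol, is larger than that of partner A, 2.1 kcal/mol. Between the bent partners the calculation finds an electronic interaction energy of -10.0 kcal/mol between the two distorted partners at the transition state at B3LYP-D3(BJ)/def2-SVP in the gas phase. The full step comes to a -88.9 kcal/mol reaction energy at ωB97M-V/def2-TZVP//B3LYP-D3(BJ)/def2-SVP in the gas phase, in electronic energy, between the minima at the two ends of the path.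

For the barrier itself, on the geometries optimised at B3LYP-D3(BJ)/def2-SVP, the saddle point's and those of the minima on both sides, the barrier in electronic energy above the complex of the two partners in the gas phase comes to 4.8 kcal/mol at B3LYP-D3(BJ)/def2-SVP, 4.4 kcal/mol at PBE0-D3(BJ)/def2-TZVP, 5.9 kcal/mol at ωB97X-D/def2-SVP, 6.6 kcal/mol at ωB97X-D/def2-TZVP and 4.7 kcal/mol at ωB97M-V/def2-TZVP. The blind forecast of 15.0 kcal/mol for the barrier in electronic energy above the complex of the two partners at ωB97M-V/def2-TZVP//B3LYP-D3(BJ)/def2-SVP in the gas phase came out 10.3 kcal/mol too high.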